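`Br[C:9]([O:8][CH2:6][CH:2]=[CH2:3])=[CH2:5]`

Six atoms make up the ring in which the bonds change: C5, C9, O8, C6, C2 and C3. At the saddle point this ring has the shape of a chair. In the reactant, `C=CCOC(=C)Br`, the ring is open, and the six atoms form a chain, labelled `Br[C:9]([O:8][CH2:6][CH:2]=[CH2:3])=[CH2:5]`. The molecule is an ether whose oxygen, O8, links two carbon fragments. On one side of O8 stands C9, which carries the bromine atom and no hydrogen, and which is double-bonded to the terminal methylene carbon C5. On the other side stands the methylene carbon C6, which is bonded to C2. C2 carries one hydrogen and is double-bonded to the terminal methylene carbon C3. The two ends of the chain, C5 and C3, are therefore both methylene carbons of carbon-carbon double bonds. The bromine atom is the one substituent on the chain, and it sits directly on the reacting atom C9, next to O8 and C5; the other carbons of the ring carry hydrogen alone.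

In the reaction, C5-C3 forms and joins the two ends of the chain, while O8-C6 breaks and cuts the ether apart in the same step. C9-O8 rises to a double bond, and C6-C2 rises to a double bond as well. C5-C9 drops to a single bond, and C2-C3 drops to a single bond. The product, `C=CCCC(=O)Br`, labelled `Br[C:9](=[O:8])[CH2:5][CH2:3][CH:2]=[CH2:6]`, is an open-chain acid bromide with a five-carbon chain running from C9 through C5, C3 and C2 to C6. The bromine atom stays on C9, which is now a carbonyl carbon, and O8 is its carbonyl oxygen. C5 and C3 are methylene groups in the middle of the chain, and C6 is a terminal methylene carbon of the new alkene.

For this reaction's class there is a card, counted over 43 reactions that we computed ourselves; as drawn, each is a Claisen-type [3,3]-sigmatropic rearrangement of an allyl vinyl or allyl aryl ether, sulfide or amine, and each has a path that joins its two ends; all of them are computed here along the path that passes through a chair-shaped saddle point, and start from an allyl vinyl ether with at most one group, at position 2. Energies are electronic energies at ωB97M-V/def2-TZVP//B3LYP-D3(BJ)/def2-SVP in the gas phase; a barrier counts from the minimum at the reactant end of the path. From 22.2 kcal/mol to 31.2 kcal/mol run the middle eight tenths of the card's barriers; the median of all is 26.8 kcal/mol. How far such an estimate carries, the members show: left out in turn and given the median of the others, they are missed by 2.3 kcal/mol on the mean; for 60% of them the estimate lies within two kcal/mol. The card's estimate for this reaction, made without it, comes to 26.9 kcal/mol. Calculated, the barrier is 22.2 kcal/mol. Among the card's barriers this one lies at the lower edge of the span that holds eight of ten. At 4.7 kcal/mol too high, the estimate's miss is larger than the card's mean error of 2.3 kcal/mol. At the saddle point, for C5-C3 eight of ten of the card's reactions have 2.31 Å to 2.45 Å, the card estimates 2.34 Å, and the calculation gives 2.47 Å; for O8-C6 eight of ten of the card's reactions have 1.86 Å to 1.91 Å, the card estimates 1.88 Å, and the calculation gives 1.89 Å. The saddle point is early, judged by how far the bond changes have come.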